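Which bonds change in the step `C=[C:7]=[C:9](C)[NH:8][C:5](=O)O>>[H]/[N:8]=[C:9](\C)[C:7](=C)[C:5](=O)O`, and what does it make of the molecule?

A class here gathers steps in which the same bonds change; in this step a carbon-carbon bond forms, a carbon-nitrogen bond breaks, a carbon-nitrogen single bond becomes a double bond and a carbon-carbon double bond becomes a single bond; its fellow members are steps that start from one molecule, from two public data sets, recomputed here. In the steps of one class the same bonds change and the same ones share an atom; the members have at most 10 non-hydrogen atoms.

The reactant is an allene with a carbamic acid group at one end. N8 stands on C9, an end carbon of the allene, and bears one hydrogen and the carboxyl carbon C5. C5 carries a doubly bonded oxygen and a hydroxyl group. C9 has three neighbours: N8, a methyl group and C7, to which it is doubly bonded. C7 is the central allene carbon; it has two double bonds and no single bond, and its other double bond goes to a methylene end. C5 and C7 are linked through N8 and C9, so the new bond joins two atoms that stand three bonds apart as drawn. Reactant and product are isomers, and neither drawn molecule holds a ring.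

In this step C5-C7 forms and N8-C5 breaks. N8-C9 rises to a double bond, and C9-C7 drops to a single bond. At the saddle point C5, C7, C9 and N8 form a ring of four atoms. The product is an imine with a carboxylic acid on the neighbouring carbon: N8 now bears its hydrogen and a double bond to C9, and C7 now bears the carboxyl group beside its methylene end.

Both barriers count from the minimum at the reactant end of the path, at B3LYP-D3(BJ)/def2-SVP, with geometries and harmonic frequencies of that level, as an ideal gas at 298.15 K and 1 atm; in this class one molecule passes through the saddle point. The Gibbs free energy of activation is the electronic barrier plus the changes in zero-point energy and thermal enthalpy, plus the entropy term, which is minus the temperature times the change in entropy. -1.5 kcal/mol: that is the correction of this step, whose barrier is 53.4 kcal/mol in electronic energy and 51.9 kcal/mol in free energy. Counted over 194 of the class's steps, the correction has a median of -1.7 kcal/mol; the middle four fifths reach from -3.4 kcal/mol to -0.6 kcal/mol; the step told here lies inside that range. With only the electronic barrier of a further step in hand: take off 1.7 kcal/mol, keep 1.7 kcal/mol as margin; at least four of five counted steps lay inside. Checked on this step itself: 51.7 kcal/mol from the rule, 51.9 kcal/mol from the calculation, a distance of 0.2 kcal/mol, inside the margin.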